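The bonds to be made and broken stand in the reaction as drawn: `N#CC[C:7]#[CH:2].C1CO[BH:5]O1>>N#CC[C:7](=[CH2:2])[B:5]1OCCO1`. C7-B5 forms, C2-H5 forms and B5-H5 breaks, so the hydrogen H5 passes from boron to the terminal carbon C2. The ring of the borane has five atoms, two of them oxygen, and it stays intact from left to right. The cyano group and its methylene neighbour also stay as drawn.

The step drawn here, read from left to right, is a hydroboration of an alkyne by a free monomeric borane, boron and hydrogen adding to one side over four centres.

How high is the barrier of this step? That question holds two others. Which kind of energy is meant, and from which zero is the count made?

The search needs one convention to begin with: energies are given in electronic energy at ωB97M-V/def2-TZVP//B3LYP-D3(BJ)/def2-SVP in the gas phase and a barrier is counted from the separated molecules, unless something else is named. On that footing the step carries a barrier that comes to 33.8 kcal/mol in electronic energy above the separated molecules at ωB97M-V/def2-TZVP//B3LYP-D3(BJ)/def2-SVP in the gas phase.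

What happens once the vibrations enter? Zero-point energy comes next, and the step then carries a barrier that comes to 33.8 kcal/mol in electronic energy with zero-point energy above the separated molecules at ωB97M-V/def2-TZVP//B3LYP-D3(BJ)/def2-SVP in the gas phase. Enthalpy is the following kind, with a barrier that comes to 33.3 kcal/mol in enthalpy above the separated molecules at ωB97M-V/def2-TZVP//B3LYP-D3(BJ)/def2-SVP in the gas phase.

And free energy? The same saddle point now stands at a barrier that comes to 45.7 kcal/mol in free energy (harmonic, 1 atm) above the separated molecules at ωB97M-V/def2-TZVP//B3LYP-D3(BJ)/def2-SVP in the gas phase. Put as a shift, going from electronic energy to free energy (harmonic, 1 atm) at B3LYP-D3(BJ)/def2-SVP in the gas phase raises the barrier, counted from the separated molecules, by 11.9 kcal/mol.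

Does the handling of soft vibrations matter? The treatment of low modes after Grimme gives each vibration an entropy between that of a harmonic oscillator and that of a free rotor, closer to the rotor the softer the vibration, while zero-point energy and enthalpy stay harmonic. That treatment gives a barrier that comes to 46.1 kcal/mol in free energy (low modes after Grimme, 1 atm) above the separated molecules at ωB97M-V/def2-TZVP//B3LYP-D3(BJ)/def2-SVP in the gas phase.

What of the standard state? Changing it in the harmonic treatment gives a barrier that comes to 43.9 kcal/mol in free energy (harmonic, 1 M) above the separated molecules at ωB97M-V/def2-TZVP//B3LYP-D3(BJ)/def2-SVP in the gas phase. The same change in the treatment of low modes gives a barrier that comes to 44.2 kcal/mol in free energy (low modes after Grimme, 1 M) above the separated molecules at ωB97M-V/def2-TZVP//B3LYP-D3(BJ)/def2-SVP in the gas phase.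

From where should the count start? The two molecules can meet in a complex on the way to the saddle point, and that minimum is a second zero. From it the step has a barrier that comes to 38.5 kcal/mol in electronic energy above the complex of the two partners at ωB97M-V/def2-TZVP//B3LYP-D3(BJ)/def2-SVP in the gas phase. Free energy from that zero gives a barrier that comes to 40.3 kcal/mol in free energy (harmonic, 1 atm) above the complex of the two partners at ωB97M-V/def2-TZVP//B3LYP-D3(BJ)/def2-SVP in the gas phase.

How far apart do the two zeros lie? Counted from the complex of the two partners the barrier in electronic energy at B3LYP-D3(BJ)/def2-SVP in the gas phase is 6.6 kcal/mol higher than counted from the separated molecules. Keep basis-set superposition in mind: with a double-zeta basis, partners that sit close use each other's basis functions, so the complex and the saddle point both come out a few kcal/mol too low relative to the separated molecules.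

Where does the step lead? It ends with a reaction energy that comes to -48.8 kcal/mol in electronic energy between the minima at the two ends of the path at ωB97M-V/def2-TZVP//B3LYP-D3(BJ)/def2-SVP in the gas phase. The path also has a reaction energy that comes to -50.2 kcal/mol in electronic energy between the minima at the two ends of the path at B3LYP-D3(BJ)/def2-SVP in the gas phase.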